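Which bonds have to be made and broken in `C[C:7]([O:2][CH2:3][CH3:8])=[O:9]>>[CH2:8]=[CH2:3].C[C:7](=[O:2])[OH:9]`?

As drawn, from left to right, this step is an ester pyrolysis (syn elimination of an acid from a carboxylic or carbonic ester).

H8-O9 forms, H8-C8 breaks and C3-O2 breaks. C8-C3 rises to a double bond, O2-C7 rises to a double bond, and C7-O9 drops to a single bond.

What is the starting molecule, and where do these atoms stand in it? It is ethyl acetate, `[CH3:8][CH2:3][O:2][C:7](C)=[O:9]`, an open chain with its acetyl group on one side of O2 and its ethyl group on the other. C7 is the carbonyl carbon, with a double bond to O9 and a single bond to O2. O2 is bonded to C3, the methylene carbon of the ethyl group. C8 is the methyl end of that ethyl group, and H8 is one of its three hydrogens.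

What sits at the reacting atoms besides the bonds that change? C7 carries a methyl group, which stands on C7 on both sides of the arrow. C3 keeps its two hydrogens, and C8 keeps the two hydrogens other than H8. O9 bears C7 alone in the ester.

How are the reacting atoms linked at the saddle point? H8, C8, C3, O2, C7 and O9 form a ring of six atoms there, in that order around the ring.

What is new on the right of the arrow? Two molecules stand there: ethene, `[CH2:8]=[CH2:3]`, with its new double bond between C8 and C3, and acetic acid, `C[C:7](=[O:2])[OH:9]`, whose O9 now bears the former H8 and whose C7 has its new double bond to O2.

B3LYP-D3(BJ)/def2-SVP, gas phase, for energies, geometries and harmonic frequencies alike; in this class one molecule passes through the saddle point, and both barriers count from the reactant at its lowest located minimum.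

Vibrations keep half a quantum each even at absolute zero: the zero-point energy; its change on the way to the saddle point goes into the barrier.

A correction of -4.7 kcal/mol leads from 48.8 kcal/mol in electronic energy to 44.1 kcal/mol with zero-point energy.

Four in five of 208 counted reactions of the class show a correction from -5.1 kcal/mol to -4.2 kcal/mol, median -4.7 kcal/mol.

What to try on a further reaction of the class: take off 4.7 kcal/mol, allow a margin of 0.5 kcal/mol; at least four cases in five stayed inside that.

For this reaction the median correction gives 44.1 kcal/mol, the computed barrier 44.1 kcal/mol: a gap of 0.0 kcal/mol, inside the margin.

How often such an estimate holds was counted on some computed cases of the class; for further cases it may hold less often.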